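`N#CC[C:7]1(CC#N)[N:6]=[N:5][C:9]2(CCCC2)[S:1]1`

Two cyanomethyl groups sit on C7, and C9 is a member of a cyclopentane ring, with four methylene carbons closing back on it: `N#CC[C:7]1(CC#N)[N:6]=[N:5][C:9]2(CCCC2)[S:1]1>>N#CC[C:7](CC#N)=[S+:1][C-:9]1CCCC1.[N:6]#[N:5]`. As drawn, from left to right, this step is a loss of dinitrogen from a 2,5-dihydro-1,3,4-thiadiazole to a reactive thiocarbonyl ylide, which goes on to a thiirane in the Barton-Kellogg olefination.

Start with the reactant. Its five-membered ring runs C7, N6, N5, C9, S1, with a double bond between N6 and N5 and a sulfur atom linking the two carbons on the other side. C7 has four neighbours: S1, N6 and the methylene carbons of its two cyanomethyl groups. Each cyano carbon stands one atom away from C7, on a methylene, and is bonded to no atom of the ring. C9 also has four neighbours: S1, N5 and two methylene carbons of the cyclopentane, and it belongs to both rings. Neither C7 nor C9 carries a hydrogen, and the reactant has no formal charges.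

Two bonds break: C7-N6 and N5-C9. With both gone, N6 and N5 leave as one molecule of dinitrogen, and N6-N5 rises to a triple bond. The five-membered ring is absent on the product side. C7-S1 rises to a double bond. The ylide is drawn as an open three-atom chain of C7, S1 and C9, with a formal positive charge on S1 and a formal negative charge on C9, and these two charges cancel over the molecule.

The barriers told here are electronic energies, all at B3LYP-D3(BJ)/def2-SVP; every structure stays as optimised in the gas phase; a solvent model changes the energy alone; each barrier stands above the reactant at its lowest located minimum. For this step a barrier of 30.8 kcal/mol in a conductor-like polarizable continuum model of acetonitrile stands beside one of 31.4 kcal/mol in the SMD (solvation model based on density) continuum model of acetonitrile; the shift with the change of model is +0.6 kcal/mol. Looking at all 33 counted steps of this class, the same change of model shifts the barrier by +0.9 kcal/mol in the median, and by +0.4 kcal/mol to +1.2 kcal/mol in eight of ten; this step is one of the counted; it lies within that span. With a further step of the class in view, the barrier in the SMD model of acetonitrile is estimated as the one in the conductor-like model of acetonitrile plus 0.9 kcal/mol, in most cases within 0.5 kcal/mol (so far does the span reach from its median); that margin is on the change of model alone; the margin of this class is larger than half of its median shift (0.5 kcal/mol against 0.9 kcal/mol): in eight of ten counted steps the barrier shifts the same way, by +0.4 kcal/mol at one end and +1.2 kcal/mol at the other. This step's barrier by the rule is 30.8 kcal/mol plus 0.9 kcal/mol, which is 31.7 kcal/mol; the calculation in the SMD model of acetonitrile gives 31.4 kcal/mol, so that 0.3 kcal/mol lies between the two, inside the margin; the barrier in the conductor-like model of acetonitrile, left as it is, lies 0.6 kcal/mol from the value computed in the SMD model of acetonitrile.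

How often such an estimate holds was counted on some computed cases of the class; for further cases it may hold less often.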